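The question is which bonds change when dimethylchloroborane adds to the alkyne in `FC(F)(F)[C:9]#[CH:2].C[B:7](C)[Cl:8]>>C[B:7](C)/[CH:2]=[C:9](/C(F)(F)F)[Cl:8]`, and where the barrier of this step stands among those of its class. The alkyne `[CH:2]#[C:9]C(F)(F)F` has a trifluoromethyl group on C9 and one hydrogen on the terminal carbon C2, and these two carbons share the triple bond. The borane `C[B:7](C)[Cl:8]` has two methyl groups and Cl8 on B7, which carries no fourth substituent. The step drawn here, read from left to right, is a haloboration of an alkyne, boron and the halogen adding to one side over four centres. Boron goes to the terminal carbon: C2-B7 forms. Chlorine goes to the carbon that bears the trifluoromethyl group: C9-Cl8 forms, and B7-Cl8 breaks. C2-C9 drops to a double bond. In the product `C[B:7](C)/[CH:2]=[C:9](\[Cl:8])C(F)(F)F`, C2 bears hydrogen and the dimethylboryl group, C9 bears the trifluoromethyl group and Cl8, and B7 and Cl8 stand on the same side of the new double bond. Geometries from B3LYP-D3(BJ)/def2-SVP; on them electronic energies in the gas phase, barriers from the separated molecules. From B3LYP/def2-SVP to B3LYP-D3(BJ)/def2-SVP this step's barrier goes from 25.6 kcal/mol to 19.0 kcal/mol: by -6.6 kcal/mol. Among the 53 steps of its class computed alike the median move is -8.0 kcal/mol; between -10.4 kcal/mol and -6.1 kcal/mol lie eight of ten: this step lies inside that span. The barrier at B3LYP-D3(BJ)/def2-SVP of a next step computed alike is estimated by its barrier at B3LYP/def2-SVP with the class's median added, give or take 2.4 kcal/mol: in the class itself that held for eight of ten or more of the steps. With nothing added this step's barriers at B3LYP/def2-SVP and at B3LYP-D3(BJ)/def2-SVP lie 6.6 kcal/mol apart; the class's median added gives a sum of 17.6 kcal/mol, 1.4 kcal/mol away: within the allowance. The 53 steps counted do not include this step.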